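Reading the two partners as drawn. The nitrone is `CC/[CH:1]=[N+:6](/C)[O-:3]`: C1 carries an ethyl group and one hydrogen and sits double-bonded to N6. N6 carries a methyl group and O3, with the plus charge on N6 and the minus charge on O3. The alkyne is `CS[C:8]#[C:5]C`: C8 carries the methylthio group, C5 carries a plain methyl, and the triple bond joins those two carbons. Each end of the alkyne has one group on it, and the two groups differ. The nitrone ends are C1 and O3, the alkyne ends are C5 and C8, and there are two ways to pair them up.

Way one: `CC/[CH:1]=[N+:6](/C)[O-:3].CS[C:8]#[C:5]C>>CC[C@H:1]1[N:6](C)[O:3][C:8](SC)=[C:5]1C`. Here C1-C5 forms and O3-C8 forms. The ring closes through C1, N6, O3, C8 and C5, five atoms, and the product `CC[C@@H:1]1[C:5](C)=[C:8](SC)[O:3][N:6]1C` has the methylthio-bearing carbon bonded to O3 and the methyl-bearing carbon bonded to C1. Way two: `CC/[CH:1]=[N+:6](/C)[O-:3].CS[C:8]#[C:5]C>>CC[C@@H:1]1[N:6](C)[O:3][C:5](C)=[C:8]1SC`. Here C1-C8 forms and O3-C5 forms. The ring closes through C1, N6, O3, C5 and C8, again five atoms, and the product `CC[C@H:1]1[C:8](SC)=[C:5](C)[O:3][N:6]1C` has the methyl-bearing carbon on O3 and the methylthio-bearing carbon on C1. On both ways C1-N6 drops to a single bond, the charges on N6 and O3 are gone, and the two alkyne carbons stay joined by a double bond inside the ring.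

What should happen, from the structures alone? The forecaster reasoned that C1 would be the electron-poor end of the nitrone and O3 the electron-rich end. It reasoned that the methylthio group would push electron density onto C5 and leave C8 electron-poor. The forecaster expected that C5 would seek C1 and that C8 would pair with O3. The forecaster reasoned that the ethyl group on C1 would sit more comfortably beside the methyl on C5 than beside the methylthio group on C8. The forecaster expected that the methylthio-bearing carbon at oxygen path would have the lower barrier, and it guessed the gap by which that barrier would lie below the other.

Unless the sentence names something else, read every energy as electronic energy at ωB97M-V/def2-TZVP on geometries from B3LYP-D3(BJ)/def2-SVP in the gas phase and every barrier as measured from the separated molecules. On the order of the two barriers, the blind forecast that the methylthio-bearing carbon at oxygen path would have the lower barrier does not hold: the barrier in electronic energy above the separated molecules at ωB97M-V/def2-TZVP//B3LYP-D3(BJ)/def2-SVP in the gas phase on the methylthio-bearing carbon at carbon path, 11.5 kcal/mol, is lower than that on the methylthio-bearing carbon at oxygen path, 15.1 kcal/mol. The blind forecast of 2.5 kcal/mol for the gap by which the methylthio-bearing carbon at oxygen path would lie below the other, both barriers taken in electronic energy above the separated molecules at ωB97M-V/def2-TZVP//B3LYP-D3(BJ)/def2-SVP in the gas phase, came out 6.1 kcal/mol too large.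

Now the saddle points themselves, where the reacting atoms form a ring of five atoms on both paths. Take way one. The optimised structure has lengths of 2.11 Å for C1-C5 and 2.37 Å for O3-C8 at the transition state of the methylthio-bearing carbon at oxygen path. How far have those two bonds come? I need a scale for that, and here the bond orders are of Wiberg's kind, in the IAO basis, at B3LYP-D3(BJ)/def2-SVP. C1-C5 stands at 37% of its change in bond order at the transition state of the methylthio-bearing carbon at oxygen path, and O3-C8 stands at 23% of its change in bond order.

Then way two. Its optimised structure has lengths of 2.24 Å for C1-C8 and 2.11 Å for O3-C5 at the transition state of the methylthio-bearing carbon at carbon path. C1-C8 stands at 31% of its change in bond order, and O3-C5 stands at 28% of its change in bond order. Where do these saddle points stand along the paths? The transition state is early in both paths.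

Back to energy, with both geometries in hand. The methylthio-bearing carbon at carbon path is favoured over the methylthio-bearing carbon at oxygen path, of the paths computed. Put as one number, the barrier in electronic energy above the separated molecules at ωB97M-V/def2-TZVP//B3LYP-D3(BJ)/def2-SVP in the gas phase of the methylthio-bearing carbon at oxygen path lies 3.6 kcal/mol above that of the methylthio-bearing carbon at carbon path.

Now the products against the starting pair. The reaction energy in electronic energy between the separate, relaxed molecules of the two sides at ωB97M-V/def2-TZVP//B3LYP-D3(BJ)/def2-SVP in the gas phase on the methylthio-bearing carbon at carbon path, -52.0 kcal/mol, is lower than that on the methylthio-bearing carbon at oxygen path, -48.9 kcal/mol.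

As a last check on the barriers, the barrier in electronic energy above the separated molecules at B3LYP-D3(BJ)/def2-SVP in the gas phase on the methylthio-bearing carbon at carbon path, 6.9 kcal/mol, is lower than that on the methylthio-bearing carbon at oxygen path, 8.8 kcal/mol.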